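The bonds to be made and changed carry their atom labels in the reaction as drawn: `CC(=O)[C:7]#[N+:2][N-:4]C.COC[C:8]#[CH:6]>>COC[c:8]1[c:7](C(C)=O)[n:2][n:4](C)[cH:6]1`. As drawn, from left to right, this step is a 1,3-dipolar cycloaddition of a nitrile imine to an alkyne. Two bonds have to form, C7-C8 and N4-C6, and the triple bonds C7-N2 and C8-C6 have to open into ring bonds. The first molecule, `C[N-:4][N+:2]#[C:7]C(C)=O`, is a chain of three reacting atoms, C7, N2 and N4. C7 carries an acetyl group and is triple-bonded to N2, which bears the formal positive charge. N4, joined to N2, bears the formal negative charge and a methyl group. The second molecule, `[CH:6]#[C:8]COC`, is a terminal alkyne: C6 is the end carbon, with its hydrogen, and C8 carries a methoxymethyl group. C7-C8 joins the carbon with the acetyl group to the carbon with the methoxymethyl group, and N4-C6 joins the methylated nitrogen to the end carbon of the alkyne. The product, `COCc1cn(C)nc1C(C)=O`, is a neutral pyrazole, a five-membered ring with two neighbouring nitrogens. Gas phase, electronic energies, barriers from the complex of the two partners; the geometries come from B3LYP-D3(BJ)/def2-SVP. Between M06-2X/def2-TZVP and ωB97M-V/def2-TZVP this step's barrier moves by -1.6 kcal/mol: from 13.0 kcal/mol to 11.4 kcal/mol. The moves of 121 steps computed alike in its class have the median -1.3 kcal/mol; between -1.9 kcal/mol and -0.9 kcal/mol fall eight of ten moves: this step lies inside that span. For a next step computed alike, put the ωB97M-V/def2-TZVP barrier at the M06-2X/def2-TZVP barrier plus the class's median, allowance 0.6 kcal/mol: in the class itself that held for eight of ten or more of the steps. The bare distance between this step's two barriers is 1.6 kcal/mol; with the median added the sum reads 11.7 kcal/mol and misses by 0.3 kcal/mol: within the allowance. This step belongs to the 121 steps counted.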